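`C[N+:4]([B-:8](F)(F)[CH2:6][C:9](c1cccc(Cl)c1)=[CH2:5])=[CH2:3]`

Two bonds are at stake, C5-C3 and C6-B8, in the change `C[N+:4]([B-:8](F)(F)[CH2:6][C:9](c1cccc(Cl)c1)=[CH2:5])=[CH2:3]>>C[N:4]([B:8](F)F)[CH2:3][CH2:5][C:9](c1cccc(Cl)c1)=[CH2:6]`. Read the left side atom by atom. N4 carries a methyl group, a formal plus charge and a double bond to C3, and it is also bonded to B8. B8 carries two fluorines, a formal minus charge and the methylene carbon C6. C6 is joined to C9, and C9 bears the chlorophenyl ring and a double bond to the methylene end C5.

Now read the right side. C5-C3 forms and C6-B8 breaks, and the three-carbon unit of C6, C9 and C5 has moved off boron and onto C3, attached now through its other end. In the same step C9-C6 rises to a double bond, C5-C9 drops to a single bond and N4-C3 drops to a single bond. The formal charges are gone on the right side. Walk round the reacting atoms, C3, N4, B8, C6, C9 and C5, and the transition state has a ring of six atoms.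

That ring gives the fork. Both paths make and break the same bonds, and both run from `C=C(C[B-](F)(F)[N+](=C)C)c1cccc(Cl)c1` to `C=C(CCN(C)B(F)F)c1cccc(Cl)c1`. They go by the names allyl shift over the boat and allyl shift over the chair. On the boat path the six atoms lie roughly as in the boat form of cyclohexane, and on the chair path roughly as in its chair form. By bond order is meant the Wiberg bond order in the IAO basis, at B3LYP-D3(BJ)/def2-SVP. The open questions are plain. How far have the changing bonds come at each saddle point? How high is each barrier? Where do the two saddle points part?

Start with the boat path. Its optimised saddle point has lengths of 2.10 Å for C5-C3 and 1.85 Å for C6-B8 at the transition state of the allyl shift over the boat path. For the progress of these bonds, the two forming and breaking bonds have made 40% of their change in bond order on average.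

Turn to the chair path. Its saddle point has lengths of 2.10 Å for C5-C3 and 1.76 Å for C6-B8 at the transition state of the allyl shift over the chair path. There the two forming and breaking bonds have made 32% of their change in bond order on average.

Now to the energies. Unless something else is named, an energy here is an electronic energy at ωB97M-V/def2-TZVP on geometries from B3LYP-D3(BJ)/def2-SVP in the gas phase and a barrier is counted from the reactant at its lowest located minimum. What does each path come to? Going from the allyl shift over the boat path to the allyl shift over the chair path lowers the barrier in electronic energy above the reactant at its lowest located minimum at ωB97M-V/def2-TZVP//B3LYP-D3(BJ)/def2-SVP in the gas phase by 8.8 kcal/mol, from 17.3 kcal/mol to 8.5 kcal/mol. In the calculation, the allyl shift over the chair path is favoured over the allyl shift over the boat path, of the paths computed. Next come the two reaction energies. The reaction energy in electronic energy between the reactant and the product, each at its lowest located minimum at ωB97M-V/def2-TZVP//B3LYP-D3(BJ)/def2-SVP in the gas phase on the allyl shift over the boat path, -24.2 kcal/mol, and that on the allyl shift over the chair path, -23.7 kcal/mol, are about the same.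

Now the two saddle points side by side. At the new carbon-carbon bond, C5-C3 at the transition state of the allyl shift over the boat path, 2.10 Å, and that bond at the transition state of the allyl shift over the chair path, 2.10 Å, are about the same. At the bond to boron, C6-B8 at the transition state of the allyl shift over the boat path, 1.85 Å, is longer than that bond at the transition state of the allyl shift over the chair path, 1.76 Å. Where on its path does each saddle point stand? The transition state of the allyl shift over the boat path is central, and the transition state of the allyl shift over the chair path is early. Within the chair saddle point, which of the two changing bonds has come further? At the transition state of the allyl shift over the chair path, C5-C3 is further along than C6-B8. How evenly do the two bonds move on each path? The synchronicity at the transition state of the allyl shift over the boat path, 0.84, is larger than that at the transition state of the allyl shift over the chair path, 0.71. One further pair of barriers remains. The barrier in electronic energy above the reactant at its lowest located minimum at B3LYP-D3(BJ)/def2-SVP in the gas phase on the allyl shift over the chair path, 3.9 kcal/mol, is lower than that on the allyl shift over the boat path, 12.5 kcal/mol. Does the barrier go along with the C6-B8 distance at the transition state?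

In this pair the lower barrier in electronic energy above the reactant at its lowest located minimum at ωB97M-V/def2-TZVP//B3LYP-D3(BJ)/def2-SVP in the gas phase goes with the shorter C6-B8 distance at the transition state.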